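`O=[S@@:7]1[CH2:2][C:6](C(F)F)=[CH:1][CH2:8][O:3]1`

No bond has to be made between atoms that stand apart in the reactant, and two have to break, C2-S7 and C8-O3: `O=[S@@:7]1[CH2:2][C:6](C(F)F)=[CH:1][CH2:8][O:3]1>>O=[S:7]=[O:3].FC(F)[C:6](=[CH2:2])[CH:1]=[CH2:8]`. As drawn, from left to right, this step is a retro-hetero-Diels-Alder loss of sulfur dioxide from a sultine to a diene. The reactant `O=[S@@:7]1[CH2:2][C:6](C(F)F)=[CH:1][CH2:8][O:3]1` is a ring of six atoms, running from S7 through C2, C6, C1 and C8 to O3 and back to S7. Besides its ring bonds to C2 and O3, S7 carries an oxygen outside the ring, and it is a stereocentre as drawn. C6 carries the difluoromethyl group and is joined to C1 by the drawn double bond. C2 and C8 are the two methylene ends of the ring.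

Cutting C2-S7 and C8-O3 divides the ring into two fragments: S7 leaves with O3 as `O=[S:7]=[O:3]`, and the four carbons C2, C6, C1 and C8 stay joined as `[CH2:8]=[CH:1][C:6](=[CH2:2])C(F)F`. The bonding among the remaining atoms shifts as well in the drawing. C2-C6 rises to a double bond, C1-C8 rises to a double bond, C6-C1 drops to a single bond, and O3-S7 rises to a double bond. In the diene, C6 stands between C2 and C1, C1 stands between C6 and C8, and the difluoromethyl group stays on C6. What the drawing leaves open is how high the path climbs and how the breaking bonds stand along it.

Barriers are counted from the minimum at the reactant end of the path; unless something else is named they are given in electronic energy, in the gas phase, at B3LYP-D3(BJ)/def2-SVP. Bond orders are Wiberg bond orders in the IAO basis and charges are IAO charges. Along the path, the bonds to watch are C2-S7 and C8-O3: 24% into the stretch of the path in which the bonds change, the electronic energy at B3LYP-D3(BJ)/def2-SVP in the gas phase stands at 11.5 kcal/mol above the minimum at the reactant end of the path; C2-S7 is 2.08 Å long (bond order 0.66), C8-O3 is 1.61 Å long (0.79).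

Where does the transition state lie? The transition state lies at 48% of the stretch of the path in which the bonds change. How high does it stand? The calculation gives a barrier in electronic energy above the minimum at the reactant end of the path at B3LYP-D3(BJ)/def2-SVP in the gas phase that comes to 21.2 kcal/mol. Beside it stands a barrier in electronic energy above the minimum at the reactant end of the path at ωB97M-V/def2-TZVP//B3LYP-D3(BJ)/def2-SVP in the gas phase that comes to 25.6 kcal/mol. There the reacting atoms form a ring of six atoms, and the shape is endo. How far have the two breaking bonds changed at that point? The two breaking bonds have made 57% of their change in bond order at the transition state, on average: by that measure (under 40% early, over 60% late) it is central; where it lies on the way, in per cent of the stretch, is another measure. Along the path the bonds change in one stage.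

On the product side of the saddle point, C2-S7 and C8-O3 can be read again: 99% into the stretch of the path in which the bonds change, the electronic energy at B3LYP-D3(BJ)/def2-SVP in the gas phase stands at 12.2 kcal/mol above the minimum at the reactant end of the path; C2-S7 is 2.74 Å long (bond order 0.10), C8-O3 is 2.64 Å long (0.05). At 99% of that stretch the path is not yet at its end: the energy there lies 2.1 kcal/mol above the minimum at the product end of the path. The step carries a reaction energy in electronic energy between the minima at the two ends of the path at B3LYP-D3(BJ)/def2-SVP in the gas phase that comes to 10.1 kcal/mol.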